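Notes on one change, propyl versus cyanomethyl. Both reactants are four-membered lactones, `CCC[C@H:2]1[CH2:5][C:3](=O)[O:1]1` and `N#CC[C@H:2]1[CH2:5][C:3](=O)[O:1]1`. The ring atoms run O1, C2, C5, C3 and back to O1, with the carbonyl on C3. The reaction in the propyl case is `CCC[C@H:2]1[CH2:5][C:3](=O)[O:1]1>>CCC[CH:2]=[CH2:5].O=[C:3]=[O:1]`, and the other member does the same thing, leaving the alkene `[CH2:5]=[CH:2]CC#N` in place of `[CH2:5]=[CH:2]CCC`. Reading the drawing: C2-O1 breaks, C5-C3 breaks, C5-C2 rises to a double bond, and O1-C3 rises to a double bond as carbon dioxide leaves. The varied group sits directly on C2, an atom that loses a bond. C2 is also the atom joined to the ring oxygen. In the cyanomethyl member the cyano group stands one carbon out from C2, and in the propyl member a plain alkyl chain takes that place.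

What should that do? The forecaster reasoned that C2-O1 would run ahead of C5-C3. It reasoned that C2 would then turn electron poor, while the fragment at C3 and O1 would carry the negative end. A propyl group should support that positive charge by donating electron density. The nitrile of cyanomethyl should pull electron density away from C2 and penalise the developing positive centre. The forecaster concluded that the propyl member would have the lower barrier. It guessed a figure for the gap too.

Barriers are counted from the reactant at its lowest located minimum; unless something else is named they are given in electronic energy, in the gas phase, at ωB97M-V/def2-TZVP//B3LYP-D3(BJ)/def2-SVP. The blind forecast that the propyl member would have the lower barrier holds: the barrier in electronic energy above the reactant at its lowest located minimum at ωB97M-V/def2-TZVP//B3LYP-D3(BJ)/def2-SVP in the gas phase for the cyanomethyl member, 45.1 kcal/mol, is higher than that for the propyl member, 40.5 kcal/mol. On the size of the gap, the blind forecast of 2.0 kcal/mol for the gap by which the propyl member would lie below the other, both barriers taken in electronic energy above the reactant at its lowest located minimum at ωB97M-V/def2-TZVP//B3LYP-D3(BJ)/def2-SVP in the gas phase, came out 2.6 kcal/mol too small. With the two barriers side by side, the barrier in electronic energy above the reactant at its lowest located minimum at ωB97M-V/def2-TZVP//B3LYP-D3(BJ)/def2-SVP in the gas phase of the cyanomethyl member lies 4.6 kcal/mol above that of the propyl member.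

Now the two transition states. Bond orders are Wiberg bond orders in the IAO basis, at B3LYP-D3(BJ)/def2-SVP. The bond to ask about at the outset is C2-O1, on the atom that carries the group, and then its partner C5-C3. The two members are about the same in the mean share of their change in bond order that the two breaking bonds have made, the share of its change in bond order that C5-C3 has made and the share of its change in bond order that C2-O1 has made, all at the transition state. Within each member, the two bonds can still be ranked. At the transition state of the propyl member, C5-C3 is less advanced than C2-O1, and C2-O1 is further along than C5-C3 at the transition state of the cyanomethyl member.

How evenly do the bonds change in each member? The synchronicity at the transition state of the cyanomethyl member, 0.76, is larger than that at the transition state of the propyl member, 0.69.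

Next, where the step ends, with the alkene and carbon dioxide apart: the reaction energy in electronic energy between the separate, relaxed molecules of the two sides at ωB97M-V/def2-TZVP//B3LYP-D3(BJ)/def2-SVP in the gas phase for the propyl member, -6.2 kcal/mol, is higher than that for the cyanomethyl member, -8.7 kcal/mol.

Last comes the pair of barriers at the level of the geometries, where the barrier in electronic energy above the reactant at its lowest located minimum at B3LYP-D3(BJ)/def2-SVP in the gas phase for the cyanomethyl member, 40.7 kcal/mol, is higher than that for the propyl member, 36.0 kcal/mol.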